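In `C[C@@H:6]1[CH:5]=[C:9](OC(F)(F)F)[O:4]1` C6 carries a methyl group and a hydrogen, C5 carries a hydrogen, and C9 carries a trifluoromethoxy group. O4 links C6 to C9, so the ring as drawn has four atoms, and C5 and C9 share its double bond. The whole step is `C[C@@H:6]1[CH:5]=[C:9](OC(F)(F)F)[O:4]1>>C/[CH:6]=[CH:5]/[C:9](OC(F)(F)F)=[O:4]`. The step drawn here, read from left to right, is a four-electron ring opening of a 2H-oxete.

Which bonds must change on the way across the arrow? O4-C6 breaks, and that is the one bond lost. O4-C9 rises to a double bond, C5-C6 rises to a double bond, and C9-C5 drops to a single bond. The right-hand side has no ring, and the methyl group and the trifluoromethoxy group stand at the two ends of an open chain.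

How high is the saddle point between these two structures, and how much energy separates the two sides? The saddle point and the minima on both sides were optimised at B3LYP-D3(BJ)/def2-SVP, and each further level here is a single point on those geometries. Barriers are counted from the reactant at its lowest located minimum; unless something else is named they are given in electronic energy, in the gas phase, at B3LYP-D3(BJ)/def2-SVP. For the ring opening, the calculation finds an 18.3 kcal/mol barrier in electronic energy above the reactant at its lowest located minimum at B3LYP-D3(BJ)/def2-SVP in the gas phase. The two sides of the arrow are separated by a -41.3 kcal/mol reaction energy in electronic energy between the separate, relaxed molecules of the two sides at B3LYP-D3(BJ)/def2-SVP in the gas phase.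

What becomes of these numbers with another basis set? The structures already in hand stay as they are. The saddle point here lies at a 17.7 kcal/mol barrier in electronic energy above the reactant at its lowest located minimum at B3LYP-D3(BJ)/6-31G(d)//B3LYP-D3(BJ)/def2-SVP in the gas phase. The two sides are separated by a -41.3 kcal/mol reaction energy in electronic energy between the separate, relaxed molecules of the two sides at B3LYP-D3(BJ)/6-31G(d)//B3LYP-D3(BJ)/def2-SVP in the gas phase. In electronic energy in the gas phase, the change from B3LYP-D3(BJ)/def2-SVP to B3LYP-D3(BJ)/6-31G(d)//B3LYP-D3(BJ)/def2-SVP moves the barrier, counted from the reactant at its lowest located minimum, by 0.6 kcal/mol, which counts as about the same.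

And with another functional and another basis set at once? Again the three structures stay as they are. For the breaking of O4-C6, a single point on them yields a 20.2 kcal/mol barrier in electronic energy above the reactant at its lowest located minimum at PBE0-D3(BJ)/def2-TZVP//B3LYP-D3(BJ)/def2-SVP in the gas phase. The two sides of the step now stand at a -36.6 kcal/mol reaction energy in electronic energy between the separate, relaxed molecules of the two sides at PBE0-D3(BJ)/def2-TZVP//B3LYP-D3(BJ)/def2-SVP in the gas phase. In electronic energy in the gas phase, the change from B3LYP-D3(BJ)/def2-SVP to PBE0-D3(BJ)/def2-TZVP//B3LYP-D3(BJ)/def2-SVP raises the barrier, counted from the reactant at its lowest located minimum, by 2.0 kcal/mol.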